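`COC(=O)[C:5]1=[CH:4][CH:7]=[CH:6][CH2:1][S:8]1`

S8-C1 is a bond on the left; is it still there on the right? Compare the labels: `COC(=O)[C:5]1=[CH:4][CH:7]=[CH:6][CH2:1][S:8]1>>COC(=O)[C:5](/[CH:4]=[CH:7]\[CH:6]=[CH2:1])=[S:8]`. As drawn, from left to right, this step is a six-electron ring opening of a 2H-thiopyran, in which the bond from sulfur to the saturated ring carbon breaks, to an open-chain thiocarbonyl compound with a cis middle double bond.

What do you have on the left? The molecule `COC(=O)[C:5]1=[CH:4][CH:7]=[CH:6][CH2:1][S:8]1` is a methyl ester built on a six-membered ring, and that ring runs S8, C5, C4, C7, C6, C1 and back to S8. In the drawing, C4-C5 and C6-C7 are its double bonds, and S8 is a ring atom bonded to C5 and C1.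

And on the right? The molecule `[CH2:1]=[CH:6]/[CH:7]=[CH:4]\[C:5](=[S:8])C(=O)OC` has no ring at all. It is an open chain, with S8 at one terminus and C1 at the other, and the ester group branches off at C5.

Which bond is new between atoms that started apart? You will find none in the drawing. What you find instead are changes along the former ring. S8-C5 rises to a double bond, and S8 becomes a terminal atom. C7-C4 rises to a double bond, and so does C1-C6. C4-C5 drops to a single bond, and C6-C7 drops to a single bond.

What sits at the reacting atoms? C5 carries the methyl ester group, and C1 carries two hydrogens, which make it a methylene end on the right.

For both reaction energies the reactant side's energy is taken off the product side's: a difference between the reactant and the product, each at its lowest located minimum; the class is one in which one molecule becomes another; energies, geometries and harmonic frequencies alike come from B3LYP-D3(BJ)/def2-SVP, gas phase; 298.15 K, every species an ideal gas at 1 atm. This step has an electronic reaction energy of 19.2 kcal/mol; in free energy it stands at 16.5 kcal/mol: a correction of -2.7 kcal/mol. Zero-point energy and thermal enthalpy give -0.4 kcal/mol of the correction, the entropy term -2.3 kcal/mol. Leaving the class aside and counting all 14,077 computed steps in which one molecule becomes another, none larger than 26 non-hydrogen atoms, the corrections have their median at 0.0 kcal/mol; -1.7 kcal/mol to +2.8 kcal/mol holds four in five; where no class is known, nothing is added to the electronic reaction energy; keep a margin of 2.8 kcal/mol. For the 290 steps counted in this class alone the correction has a median of -2.8 kcal/mol and spans -3.5 kcal/mol to -2.0 kcal/mol in four cases of five; this step lies inside that range. To estimate the reaction energy in free energy of a further step of this class, take 2.8 kcal/mol off its electronic reaction energy and allow 0.8 kcal/mol, that range's farthest reach from its median; the two margins come from how far the corrections scatter; the error of the level itself is in neither. Worked on this step, the rule by the count of molecules keeps 19.2 kcal/mol; computed: 16.5 kcal/mol; 2.7 kcal/mol apart, inside the count's margin of 2.8 kcal/mol. The class's rule yields 19.2 kcal/mol less 2.8 kcal/mol, that is 16.4 kcal/mol, and leaves 0.1 kcal/mol to the computed 16.5 kcal/mol: inside the class's margin of 0.8 kcal/mol; on this step the class's rule is the closer of the two.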